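The bonds that have to change can be read from the drawing of the step, `O=[S:3]1(=O)[CH2:2][CH:6]=[CH:1][CH:5]=[C:10](Cc2ccccc2)[CH2:7]1>>O=[S:3]=O.c1ccc(C[C:10](/[CH:5]=[CH:1]\[CH:6]=[CH2:2])=[CH2:7])cc1`: C2-S3 breaks and C7-S3 breaks, and S3 leaves with both its oxygens. No new link between atoms is drawn. Along the carbon chain the double bonds shift: C2-C6 rises to a double bond, C1-C5 rises to a double bond and C10-C7 rises to a double bond, while C6-C1 drops to a single bond and C5-C10 drops to a single bond. The benzyl group stays on C10. The ring of the reactant has seven members, sulfur among them.

The step drawn here, read from left to right, is a cheletropic loss of sulfur dioxide from a 2,7-dihydrothiepine 1,1-dioxide to a hexa-1,3,5-triene whose middle double bond is cis along the chain.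

A sceptic wants to know what is being asked before accepting any number. How high does the saddle point stand above the reactant? Counted in which kind of energy, on which level of theory, in which medium? Does the answer move when one of these is changed, and by how much?

Unless something else is named, an energy here is an electronic energy at ωB97M-V/def2-TZVP on geometries from B3LYP-D3(BJ)/def2-SVP in the gas phase, and a barrier is counted from the reactant at its lowest located minimum. For this step the calculation finds a 37.0 kcal/mol barrier in electronic energy above the reactant at its lowest located minimum at ωB97M-V/def2-TZVP//B3LYP-D3(BJ)/def2-SVP in the gas phase.

That figure is a bare electronic energy. What happens once the vibrations are counted? The next kind of energy gives a 34.6 kcal/mol barrier in electronic energy with zero-point energy above the reactant at its lowest located minimum at ωB97M-V/def2-TZVP//B3LYP-D3(BJ)/def2-SVP in the gas phase. And the thermal terms? The step then carries a 34.9 kcal/mol barrier in enthalpy above the reactant at its lowest located minimum at ωB97M-V/def2-TZVP//B3LYP-D3(BJ)/def2-SVP in the gas phase.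

What a rate constant holds in its exponent is the difference between saddle point and reactant once the thermal and entropic terms are both counted. Here that quantity comes to a 34.8 kcal/mol barrier in free energy (harmonic, 1 atm) above the reactant at its lowest located minimum at ωB97M-V/def2-TZVP//B3LYP-D3(BJ)/def2-SVP in the gas phase. Does the choice of standard state touch it? The step shows a 34.8 kcal/mol barrier in free energy (harmonic, 1 M) above the reactant at its lowest located minimum at ωB97M-V/def2-TZVP//B3LYP-D3(BJ)/def2-SVP in the gas phase. What if the low modes are handled differently? The answer is a 34.4 kcal/mol barrier in free energy (low modes after Grimme, 1 atm) above the reactant at its lowest located minimum at ωB97M-V/def2-TZVP//B3LYP-D3(BJ)/def2-SVP in the gas phase. With the standard state changed once again, the step has a 34.4 kcal/mol barrier in free energy (low modes after Grimme, 1 M) above the reactant at its lowest located minimum at ωB97M-V/def2-TZVP//B3LYP-D3(BJ)/def2-SVP in the gas phase.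

All of this rests on one level of theory. What do other levels make of the same structures? Keeping the structures of the saddle point and of the minima on both sides as B3LYP-D3(BJ)/def2-SVP gave them, the barrier in electronic energy above the reactant at its lowest located minimum in the gas phase is 18.9 kcal/mol at B3LYP-D3(BJ)/def2-SVP, 30.2 kcal/mol at M06-2X/6-311+G(d,p), 35.8 kcal/mol at ωB97X-D/def2-TZVP and 37.0 kcal/mol at ωB97M-V/def2-TZVP.

How far does each stand from the level that supplied the geometries? Set against B3LYP-D3(BJ)/def2-SVP, M06-2X/6-311+G(d,p)//B3LYP-D3(BJ)/def2-SVP raises the barrier, counted from the reactant at its lowest located minimum, by 11.3 kcal/mol, both in electronic energy in the gas phase. In the same comparison, set against B3LYP-D3(BJ)/def2-SVP, ωB97X-D/def2-TZVP//B3LYP-D3(BJ)/def2-SVP raises the barrier, counted from the reactant at its lowest located minimum, by 16.9 kcal/mol, both in electronic energy in the gas phase.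

The medium remains to be asked about: what does a surrounding continuum do to the barrier? Going from the gas phase to a conductor-like polarizable continuum model of acetonitrile at B3LYP-D3(BJ)/def2-SVP, in electronic energy, moves the barrier, counted from the reactant at its lowest located minimum, by 0.9 kcal/mol, which counts as about the same, and going from the gas phase to the SMD (solvation model based on density) continuum model of acetonitrile at B3LYP-D3(BJ)/def2-SVP, in electronic energy, raises the barrier, counted from the reactant at its lowest located minimum, by 1.1 kcal/mol. For the other solvent, going from the gas phase to a conductor-like polarizable continuum model of toluene at B3LYP-D3(BJ)/def2-SVP, in electronic energy, moves the barrier, counted from the reactant at its lowest located minimum, by 0.7 kcal/mol, which counts as about the same, and going from the gas phase to the SMD (solvation model based on density) continuum model of toluene at B3LYP-D3(BJ)/def2-SVP, in electronic energy, moves the barrier, counted from the reactant at its lowest located minimum, by 0.8 kcal/mol, which counts as about the same.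

Where does the step lead?

The step ends with a reaction energy in electronic energy between the minima at the two ends of the path at B3LYP-D3(BJ)/def2-SVP in the gas phase that comes to 10.9 kcal/mol.

The path closes on a reaction energy in electronic energy between the minima at the two ends of the path at ωB97M-V/def2-TZVP//B3LYP-D3(BJ)/def2-SVP in the gas phase that comes to 23.2 kcal/mol.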